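`CC/[N:3]=[C:9](\C)[N:6](C)[C:7](=O)C(C)C`

Which of C7-N3 and C7-N6 has to be made, and which broken, in `CC/[N:3]=[C:9](\C)[N:6](C)[C:7](=O)C(C)C>>CC[N:3](/[C:9](C)=[N:6]/C)[C:7](=O)C(C)C`? As drawn, from left to right, this step is a 1,3-shift of an acyl group between the two nitrogens of an amidine. C7-N6 is present in the reactant and breaks. C7-N3 is absent from the reactant and forms.

What does the reactant consist of? It is an open-chain molecule with no ring. The amidine carbon, C9, bears a methyl group and two nitrogens: a double bond joins it to N3 and a single bond to N6. N3 bears an ethyl group and has no other substituent beyond C9. N6 has three neighbours: C9, a methyl group and the carbonyl carbon C7. C7 holds a double bond to its oxygen and a single bond to an isopropyl group.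

How far apart are the atoms of the new bond? Along the chain C7, N6, C9, N3, three bonds link C7 to N3 in the reactant.

Which other bonds change? C9-N3 drops to a single bond, and N6-C9 rises to a double bond. The carbonyl oxygen, the isopropyl group, the ethyl group and both methyl groups keep their bonds as drawn.

What is new in the product? It is an isomer of the reactant with C7-N3 as its new bond. N3 now bears the ethyl group, C7 and C9, and N6 bears C9, by the double bond, and its methyl group.

On geometries from B3LYP-D3(BJ)/def2-SVP throughout: electronic energies in the gas phase, with barriers from the reactant at its lowest located minimum. At B3LYP-D3(BJ)/def2-SVP this step's barrier is 27.7 kcal/mol, at ωB97M-V/def2-TZVP 28.3 kcal/mol: a move by +0.6 kcal/mol. Over 30 steps of the class, computed alike, that change has a median of +1.5 kcal/mol; its middle eight tenths run from +0.6 kcal/mol to +2.7 kcal/mol: this step lies at the lower edge of that span. Add the class's median to a barrier at B3LYP-D3(BJ)/def2-SVP: in eight of ten or more of these steps the sum lay within 1.2 kcal/mol of the barrier at ωB97M-V/def2-TZVP; on a next step of the class allow for as much. Tried on this step: 29.2 kcal/mol expected, 28.3 kcal/mol found at ωB97M-V/def2-TZVP: off by 0.9 kcal/mol, inside the allowance.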